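`C[C:1]#[CH:6].Fc1c(F)c(F)c([S:5][OH:3])c(F)c1F`

Let us start with what the drawing gives us. On the alkyne side, C1 carries a methyl group, and C6 is the terminal carbon with its own hydrogen. On the other side, S5 carries a pentafluorophenyl ring and O3, and O3 carries H3. The ring bears five fluorine atoms and no hydrogen. Here is the reaction, with labels on the reacting atoms: `C[C:1]#[CH:6].Fc1c(F)c(F)c([S:5][OH:3])c(F)c1F>>C/[CH:1]=[CH:6]/[S@:5](c1c(F)c(F)c(F)c(F)c1F)=[O:3]`. As drawn, from left to right, this step is a syn addition of a sulfenic acid to an alkyne over five centres, giving the vinyl sulfoxide.

Now we read the bonds off the two sides. Two bonds form, C1-H3 and C6-S5, and one breaks, O3-H3. The five centres are C1, C6, S5, O3 and H3. On the right, the former H3 sits on C1, the carbon with the methyl group, and S5 sits on C6, the terminal carbon, so each carbon of the new double bond carries one hydrogen and one other group. C1-C6 is drawn triple on the left and double on the right. The link between sulfur and oxygen is drawn single on the left and double on the right. The methyl group and the sulfur stand on opposite sides of the double bond as drawn.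

We want numbers for this, so we fix our conventions. The level is B3LYP-D3(BJ)/def2-SVP in the gas phase, the energies are given in electronic energy and a barrier is counted from the complex of the two partners, unless something else is named. Bond orders are Wiberg bond orders in the IAO basis and charges are IAO charges.

We take the distances from H3 to C1 and to O3, and from S5 to C6. At 25% of the stretch of the path in which the bonds change, the electronic energy at B3LYP-D3(BJ)/def2-SVP in the gas phase is 18.0 kcal/mol above the complex of the two partners, with C1-H3 at 1.70 Å (bond order 0.14), C6-S5 at 2.48 Å (0.19), O3-H3 at 1.02 Å (0.71).

Where does the transition state lie? 39% of the stretch of the path in which the bonds change lies before the transition state. The calculation finds a 22.5 kcal/mol barrier in electronic energy above the complex of the two partners at B3LYP-D3(BJ)/def2-SVP in the gas phase. Alongside it stands a 26.2 kcal/mol barrier in electronic energy above the complex of the two partners at ωB97M-V/def2-TZVP//B3LYP-D3(BJ)/def2-SVP in the gas phase.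

How much of the bond change is done at that saddle point, counting the three forming and breaking bonds at once? The three forming and breaking bonds have made 42% of their change in bond order at the transition state, on average: by that measure (under 40% early, over 60% late) it is central; where it lies on the way, in per cent of the stretch, is another measure.

H3 is the atom that changes partner, from O3 to C1. Which of O3-H3 and C1-H3 is further along at the transition state? O3-H3 and C1-H3 are about equally far along at the transition state. And over the whole stretch, do O3-H3 and C1-H3 change together or one after the other? Along the path O3-H3 and C1-H3 change together.

Where do the three bonds reach the midpoint of their change? C1-H3 has made half of its change by 41% of the stretch of the path in which the bonds change; O3-H3 has made half of its change by 41% of that stretch; C6-S5 has made half of its change by 42% of that stretch. The path has a single stage.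

We look once more at C1-H3, C6-S5 and O3-H3. At 99% of the stretch of the path in which the bonds change, the electronic energy at B3LYP-D3(BJ)/def2-SVP in the gas phase is 5.3 kcal/mol below the complex of the two partners, with C1-H3 at 1.10 Å (bond order 0.87), C6-S5 at 1.89 Å (0.82), O3-H3 at 1.90 Å (0.06). The point at 99% of that stretch is not the path's end: its energy stands 6.9 kcal/mol above the minimum at the product end of the path. The calculation gives a reaction energy that comes to -12.2 kcal/mol in electronic energy between the minima at the two ends of the path at B3LYP-D3(BJ)/def2-SVP in the gas phase.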